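`CO[C:4]([CH:5]=[CH2:1])=[CH2:9].Clc1ccccc1[CH:2]=[O:3]`

A methoxy group sits on C4 of the diene, next to the vinyl carbon C5 and the methylene end C9, and an ortho-chlorophenyl ring sits on the carbonyl carbon C2 of the aldehyde: `CO[C:4]([CH:5]=[CH2:1])=[CH2:9].Clc1ccccc1[CH:2]=[O:3]>>CO[C:4]1=[CH:5][CH2:1][O:3][C@H:2](c2ccccc2Cl)[CH2:9]1`. Two bonds form, C9-C2 and C1-O3. C2-O3 drops to a single bond, C9-C4 drops to a single bond, C5-C1 drops to a single bond and C4-C5 rises to a double bond. The new ring of the product holds six atoms: O3, C2, C9, C4, C5 and C1, with the methoxy group still on C4. The step drawn here, read from left to right, is a hetero-Diels-Alder reaction of a diene with a heterodienophile.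

The forecaster thought the ortho chlorine would pull electron density from the carbonyl and activate C2. The forecaster reasoned that the strong carbon-oxygen double bond would make the aldehyde a poor partner without a Lewis acid to polarize it. It expected the methoxy group and the electron-poor aldehyde to keep the barrier below that of an unactivated diene. The forecaster argued that the step would trade pi bonds for sigma bonds and end downhill. It thought the strong carbon-oxygen pi bond would reduce the gain, and it expected the retained enol ether conjugation to help.

The setting, unless another is named: electronic energy, ωB97M-V/def2-TZVP//B3LYP-D3(BJ)/def2-SVP, the gas phase, with a barrier measured from the separated molecules. The endo transition state, with its ring of six reacting atoms, stands at a 19.2 kcal/mol barrier at ωB97M-V/def2-TZVP//B3LYP-D3(BJ)/def2-SVP in the gas phase, in electronic energy, above the separated molecules. The blind forecast of 22.0 kcal/mol for the barrier in electronic energy above the separated molecules at ωB97M-V/def2-TZVP//B3LYP-D3(BJ)/def2-SVP in the gas phase came out 2.8 kcal/mol too high.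

The same saddle point can be quoted in other kinds of energy. Zero-point energy enters first, with a 21.0 kcal/mol barrier at ωB97M-V/def2-TZVP//B3LYP-D3(BJ)/def2-SVP in the gas phase, in electronic energy with zero-point energy, above the separated molecules. Enthalpy gives a 20.2 kcal/mol barrier at ωB97M-V/def2-TZVP//B3LYP-D3(BJ)/def2-SVP in the gas phase, in enthalpy, above the separated molecules. Free energy comes next, with a 34.6 kcal/mol barrier at ωB97M-V/def2-TZVP//B3LYP-D3(BJ)/def2-SVP in the gas phase, in free energy (harmonic, 1 atm), above the separated molecules. Treating the low modes after Grimme brings a 35.5 kcal/mol barrier at ωB97M-V/def2-TZVP//B3LYP-D3(BJ)/def2-SVP in the gas phase, in free energy (low modes after Grimme, 1 atm), above the separated molecules. The standard state of a free energy of dissolved species is the reference concentration assigned to each of them, given in moles per litre. On that molar reference the harmonic treatment gives a 32.7 kcal/mol barrier at ωB97M-V/def2-TZVP//B3LYP-D3(BJ)/def2-SVP in the gas phase, in free energy (harmonic, 1 M), above the separated molecules. The Grimme treatment on the same reference gives a 33.6 kcal/mol barrier at ωB97M-V/def2-TZVP//B3LYP-D3(BJ)/def2-SVP in the gas phase, in free energy (low modes after Grimme, 1 M), above the separated molecules.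

The count may also start where the two partners already touch. From that complex the calculation has a 24.2 kcal/mol barrier at ωB97M-V/def2-TZVP//B3LYP-D3(BJ)/def2-SVP in the gas phase, in electronic energy, above the complex of the two partners. The same start yields a 27.5 kcal/mol barrier at ωB97M-V/def2-TZVP//B3LYP-D3(BJ)/def2-SVP in the gas phase, in free energy (harmonic, 1 M), above the complex of the two partners. Counted from the complex of the two partners the barrier in electronic energy at B3LYP-D3(BJ)/def2-SVP in the gas phase is 7.3 kcal/mol higher than counted from the separated molecules. The depth of the complex is no sharp number here: in a double-zeta basis close partners borrow each other's basis functions, and that lowers both the complex and the transition state by a few kcal/mol against the separated molecules.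

The path closes on the ring `COC1=CCO[C@H](c2ccccc2Cl)C1`. The step has a -27.1 kcal/mol reaction energy at ωB97M-V/def2-TZVP//B3LYP-D3(BJ)/def2-SVP in the gas phase, in electronic energy, between the separate, relaxed molecules of the two sides. The blind forecast of -20.0 kcal/mol for the reaction energy in electronic energy between the separate, relaxed molecules of the two sides at ωB97M-V/def2-TZVP//B3LYP-D3(BJ)/def2-SVP in the gas phase came out 7.1 kcal/mol too high. The path has a -13.8 kcal/mol reaction energy at ωB97M-V/def2-TZVP//B3LYP-D3(BJ)/def2-SVP in the gas phase, in electronic energy, between the minima at the two ends of the path. The geometry level gives a -10.5 kcal/mol reaction energy at B3LYP-D3(BJ)/def2-SVP in the gas phase, in electronic energy, between the minima at the two ends of the path.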